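Look at what hangs on the atoms that will react. In `[H]/[N:7]=[N:3]/NC`, N7 carries one hydrogen and a double bond to N3, and N3 carries a nitrogen that bears a methyl group. In `C[C:6](C)([CH3:1])[NH2:9]`, C6 carries three methyl groups and the amine nitrogen N9, and N9 carries two hydrogens, one of them H9. One of the three methyl groups is labelled C1, and it is the one to keep an eye on.

With labels on the reacting atoms, the step is drawn as `[H]/[N:7]=[N:3]/NC.C[C:6](C)([NH2:9])[CH3:1]>>C[C:6](C)=[NH:9].CN[N:3]([NH2:7])[CH3:1]`.

Reading the drawing, two bonds form, H9-N7 and C1-N3. Two bonds break, N9-H9 and C6-C1. C6-N9 rises to a double bond, and N3-N7 drops to a single bond. The amine therefore hands over one hydrogen and one methyl group. The reacting atoms C1, C6, N9, H9, N7 and N3 make up a ring of six atoms at the transition state.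

From the structures one would expect the trouble to lie with the methyl group: a strong carbon-carbon bond would have to break, and the methyl carbon would have to pass between C6 and N3. The forecaster reasoned that an alkyl group would move through such a ring with far greater difficulty than a hydrogen. It reasoned that carbon would have no spherical orbital to offer and that its bonds would be directional. The forecaster guessed a figure for the barrier from that reasoning alone.

The hydrogen should be the easy part. The forecaster expected the light H9 to pass readily from N9 to the basic N7 and to run ahead. Amide-like character on N9 should then push the methyl group across to N3 as the imine double bond develops. The forecaster expected N9-H9 to change before C1-N3. The forecaster assumed that the methyl migration would come late and would dominate the transition state, which would then lie late along the path. The forecaster pictured two stages through one barrier, hydrogen transfer first and methyl transfer second.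

Now to the calculation, followed from the reactant end toward the product end. The level is B3LYP-D3(BJ)/def2-SVP in the gas phase and the energies are given in electronic energy, unless something else is named; a barrier is counted from the complex of the two partners. The charges are IAO charges and the bond orders are of Wiberg's kind, in the IAO basis.

Two atoms are worth watching: H9, passing from N9 to N7, and C1, passing from C6 to N3. At 25% of the stretch of the path in which the bonds change the electronic energy at B3LYP-D3(BJ)/def2-SVP in the gas phase is 63.7 kcal/mol above the complex of the two partners, with H9-N7 at 1.64 Å (bond order 0.15), C1-N3 at 2.54 Å (0.06), N9-H9 at 1.03 Å (0.76), C6-C1 at 2.31 Å (0.66).

Where on the path is the top of the climb? The transition state lies at 39% of the stretch of the path in which the bonds change. The height of that top comes out as a barrier of 81.0 kcal/mol in electronic energy above the complex of the two partners at B3LYP-D3(BJ)/def2-SVP in the gas phase. Beside it stands a barrier of 91.6 kcal/mol in electronic energy above the complex of the two partners at ωB97M-V/def2-TZVP//B3LYP-D3(BJ)/def2-SVP in the gas phase. The blind forecast of 55.0 kcal/mol for the barrier in electronic energy above the complex of the two partners at B3LYP-D3(BJ)/def2-SVP in the gas phase lies 26.0 kcal/mol under the calculated value.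

How far has each bond come at the top? At the transition state, N9-H9 is further along than C1-N3, and C6-C1 is further along than C1-N3 at the transition state. At the transition state, C1-N3 is less advanced than H9-N7. For the place of the saddle point, the blind forecast that the transition state would be late does not hold: judged by how far the bond changes have come, the transition state is central.

Take the two bonds of the hydrogen. N9-H9 is half changed at 35% of the stretch of the path in which the bonds change, and H9-N7 is half changed at 35% of that stretch. Along the path N9-H9 and H9-N7 change together. The two bonds of the methyl carbon are the next thing to look at. C6-C1 is half changed at 34% of the stretch of the path in which the bonds change, and C1-N3 is half changed at 56% of that stretch. Along the path C6-C1 changes before C1-N3. Turning to the sequence, the blind forecast that N9-H9 would change before C1-N3 along the path holds: along the path N9-H9 changes before C1-N3. The forecast that the path would run in two stages does not hold: along the path the bonds change in one stage.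

The same four bonds deserve one more look on the far side of the top. At 98% of the stretch of the path in which the bonds change the electronic energy at B3LYP-D3(BJ)/def2-SVP in the gas phase is 45.1 kcal/mol above the complex of the two partners, with H9-N7 at 1.03 Å (bond order 0.85), C1-N3 at 1.63 Å (0.93), N9-H9 at 1.92 Å (0.07), C6-C1 at 2.97 Å (0.01). The point at 98% of that stretch is not the path's end: its energy stands 24.3 kcal/mol above the minimum at the product end of the path. The step carries a 20.8 kcal/mol reaction energy in electronic energy between the minima at the two ends of the path at B3LYP-D3(BJ)/def2-SVP in the gas phase.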